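`N#Cc1cccc([N:1]=[N+:4]=[N-:8])c1.C[C:2]([N+](=O)[O-])=[CH2:5]`

Two bonds have to be made: N1-C5 forms between the aryl-bearing nitrogen of the azide and the methylene end of the alkene, and N8-C2 forms between the terminal nitrogen of the azide and the substituted alkene carbon. No bond breaks. C5-C2 drops to a single bond, and N1-N4 drops to a single bond. The whole change is written `N#Cc1cccc([N:1]=[N+:4]=[N-:8])c1.C[C:2]([N+](=O)[O-])=[CH2:5]>>C[C@:2]1([N+](=O)[O-])[N:8]=[N:4][N:1](c2cccc(C#N)c2)[CH2:5]1`.

The azide, `N#Cc1cccc([N:1]=[N+:4]=[N-:8])c1`, is a chain of three nitrogens, N1, N4 and N8, attached through N1 to a benzene ring. As drawn, N4 carries a formal positive charge and N8 a formal negative charge, and neither of these two atoms has a substituent. On the benzene ring a cyano group stands meta to the azide, and both ring positions next to the azide carbon carry hydrogen. The alkene, `[CH2:5]=[C:2](C)[N+](=O)[O-]`, has two distinct ends. C5 is a methylene end with two hydrogens and no other substituent. C2 carries a methyl group and a nitro group, the latter attached through its nitrogen, and has no hydrogen.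

The product, `C[C@@:2]1([N+](=O)[O-])[CH2:5][N:1](c2cccc(C#N)c2)[N:4]=[N:8]1`, is a triazoline: a five-membered ring of N1, N4, N8, C2 and C5, with three adjacent nitrogens and two carbons. The one double bond of the ring, as drawn, lies between N4 and N8. The aryl group, with its cyano group still meta, stays on N1, which is a ring nitrogen joined to N4 and C5. C5 is a ring methylene group between N1 and C2 and keeps its two hydrogens. C2 keeps both the methyl group and the nitro group and is bonded to N8 and C5, so it is a quaternary stereocentre, drawn with one configuration. The formal charges of the azide are gone from the ring, and the nitro group keeps its own pair of formal charges.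

A card of this reaction's class is counted over 46 reactions that we have computed ourselves, each with a path that joins its two ends; each is, as drawn, a 1,3-dipolar cycloaddition of an azide to an alkene; all of them are computed here along the path that bonds the substituted carbon of the alkene to the terminal nitrogen of the azide, and pair an azide with a 1,1-disubstituted alkene. The level is ωB97M-V/def2-TZVP//B3LYP-D3(BJ)/def2-SVP in the gas phase, the energies are electronic, and a barrier counts from the separated molecules. From 15.7 kcal/mol to 22.0 kcal/mol run the middle eight tenths of the card's barriers; the median of all is 19.2 kcal/mol. Tried on its own members, each left out in turn, the median of the others misses the calculated barrier by 2.5 kcal/mol on the mean; 33% of these estimates lie within two kcal/mol. Made without this reaction, the estimate is 19.2 kcal/mol. Its calculated barrier is 18.0 kcal/mol. Against the card's middle eight tenths this barrier lies inside the span. The estimate is 1.2 kcal/mol too high; this miss is smaller than the card's mean error, 2.5 kcal/mol. At the saddle point, N1-C5 measures 2.02 Å to 2.18 Å in eight of ten of the card's reactions, 2.14 Å by the card's estimate and 2.07 Å in the calculation; N8-C2 measures 2.14 Å to 2.28 Å in eight of ten of the card's reactions, 2.18 Å by the card's estimate and 2.20 Å in the calculation. As judged by how far its bonds have changed, the saddle point is early.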